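In the reaction as drawn, `[CH:7]#[N+:6][NH-:3].COC[C:2](C(=O)OC)=[CH2:4]>>COC[C@:2]1(C(=O)OC)[CH:7]=[N:6][NH:3][CH2:4]1`, C2 of the alkene carries a methyl ester group and a methoxymethyl group, and C4 is a bare methylene end. In the other molecule, C7 bears one hydrogen and a triple bond to the positively charged N6, and N3 bears one hydrogen and the negative charge. As drawn, from left to right, this step is a 1,3-dipolar cycloaddition of a nitrile imine to an alkene. Two bonds form: C7-C2 and N3-C4. C2-C4 drops to a single bond, and C7-N6, drawn triple in the reactant, is drawn double in the product. The product holds a new five-membered ring, in which C2 is a quaternary stereocentre bearing the ester and methoxymethyl groups, C4 is a ring methylene bonded to N3, C7 is a ring carbon with one hydrogen, and N3 is a neutral nitrogen with one hydrogen. Geometries from B3LYP-D3(BJ)/def2-SVP; on them electronic energies in the gas phase, barriers from the separated molecules. This step's barrier reads 10.1 kcal/mol at B3LYP/def2-SVP and 2.2 kcal/mol at B3LYP-D3(BJ)/def2-SVP, a move by -7.9 kcal/mol. Over 175 steps of the class, computed alike, that change has a median of -6.6 kcal/mol; its middle eight tenths run from -8.0 kcal/mol to -5.7 kcal/mol: this step lies inside that span. What carries over to a next step computed alike is the barrier at B3LYP/def2-SVP plus the class's median, with an allowance of 1.4 kcal/mol, as an estimate of the barrier at B3LYP-D3(BJ)/def2-SVP: in the class itself that held for eight of ten or more of the steps. If nothing is added, this step's barrier at B3LYP/def2-SVP is 7.9 kcal/mol off the one at B3LYP-D3(BJ)/def2-SVP; once the median is added the distance is 1.3 kcal/mol (the sum: 3.5 kcal/mol): within the allowance. This step is one of the 175 steps counted.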